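`C[C:5](/[CH:1]=[C:7](/c1cccc(Cl)c1)[CH:8]=[CH2:4])=[C:9]=O`

What has to be made and broken between C9, C4 and their neighbours in `C[C:5](/[CH:1]=[C:7](/c1cccc(Cl)c1)[CH:8]=[CH2:4])=[C:9]=O>>C[C:5]1=[CH:1][C:7](c2cccc(Cl)c2)=[CH:8][CH2:4][C:9]1=O`?

As drawn, from left to right, this step is a six-electron ring closure of a dienylketene to a cyclohexa-2,4-dienone.

One new bond is drawn, C9-C4, and it joins the central carbon of the ketene to the methylene end of the diene. No pair of bonded atoms is parted in the drawing. C9-C5 drops to a single bond, as do C1-C7 and C8-C4. C5-C1 rises to a double bond, and so does C7-C8.

What is the molecule on the left? It is an open chain. C5 and C9 make up the ketene unit, with the oxygen on C9. C5 is bonded to C1, C1 to C7, C7 to C8 and C8 to C4. C1 and C7 share one carbon-carbon double bond, and C8 and C4 share the other.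

What is the molecule on the right? It is a closed ring of six carbon atoms with one ketone group. C9 is the carbonyl carbon, flanked by C5 and C4.

What sits at the reacting atoms? C5 carries a methyl group and C7 a meta-chlorophenyl group. C1 and C8 carry one hydrogen each, and C4 carries two. In the ring, the methyl group stands on the carbon beside C9, and C7, with its aryl group, lies directly across the ring from C9.

Each reaction energy is taken between the minima at the two ends of the path; all energies are electronic energies in the gas phase; the geometries come from B3LYP-D3(BJ)/def2-SVP and stay the same at both levels. At B3LYP-D3(BJ)/def2-SVP this step's reaction energy is -33.1 kcal/mol; at B3LYP-D3(BJ)/def2-TZVP it is -30.2 kcal/mol: the reaction energy shifts by +2.9 kcal/mol. Among the 67 steps counted for this class, the shift has its median at +2.7 kcal/mol; +2.2 kcal/mol to +3.1 kcal/mol holds eight of ten; this step, one of those counted, lies inside that span. Given a further step of the class, the reaction energy at B3LYP-D3(BJ)/def2-TZVP is estimated as the one at B3LYP-D3(BJ)/def2-SVP plus 2.7 kcal/mol, with a margin of 0.5 kcal/mol, that span's farthest reach from its median; what the margin covers is the shift's spread among the counted steps, not the error of either level. This step by the rule: -33.1 kcal/mol plus 2.7 kcal/mol comes to -30.4 kcal/mol; at B3LYP-D3(BJ)/def2-TZVP the calculation gives -30.2 kcal/mol; 0.2 kcal/mol apart, inside the margin.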